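What could the forecaster see, and what could it not? It had the structures, the list of bonds that change, the level and the medium, and it had no number from the calculation. You start from the same place, so here is the step as drawn: `C[C:2](=[CH2:5])[C:3](c1ccccc1)=[N+:1]=[N-:9]>>C[C:2]1=[C:3](c2ccccc2)[N:1]=[N:9][CH2:5]1`.

As drawn, from left to right, this step is a 1,5-electrocyclisation of a vinyldiazo compound to a 3H-pyrazole.

Read the left side with me. C3 carries the phenyl group and the diazo unit, with N1 bonded to C3 and N9 at the end of the chain. C2 is joined to C3, carries the methyl group and is double-bonded to C5, a methylene end. The product on the right is a five-membered ring of three carbons and two nitrogens, and the phenyl and methyl groups stay on it. What changes? One bond forms, C5-N9, and it closes the ring. C2-C3 rises to a double bond, and C5-C2 and C3-N1 each drop to a single bond.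

Now put yourself in the forecaster's seat. How high should the barrier be? The forecaster reasoned that the phenyl group would conjugate with the diazo carbon and stabilise the reactant somewhat, which should raise the barrier a little. It argued that the main cost would be turning the chain until its two ends could reach each other. It thought that conjugation in the alkene and diazo units would also be lost on the way. The forecaster inferred a figure for the barrier from those costs.

How far along should the transition state be? The forecaster reasoned that the closure should be strongly exothermic, with a high-energy diazo group giving way to a stable cyclic azo unit. It concluded that the transition state should be early and the ring only partly closed. It expected the forming C5-N9 bond to be still long at that point, and it guessed a distance to match.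

Now we turn to the calculation, one item at a time. Unless something else is named, an energy here is an electronic energy at ωB97M-V/def2-TZVP on geometries from B3LYP-D3(BJ)/def2-SVP in the gas phase, and a barrier is counted from the reactant at its lowest located minimum.

Begin at the ends of the path, where you meet a -16.4 kcal/mol reaction energy in electronic energy between the separate, relaxed molecules of the two sides at ωB97M-V/def2-TZVP//B3LYP-D3(BJ)/def2-SVP in the gas phase.

And the climb between them? The calculation gives a 24.8 kcal/mol barrier in electronic energy above the reactant at its lowest located minimum at ωB97M-V/def2-TZVP//B3LYP-D3(BJ)/def2-SVP in the gas phase. The blind forecast of 22.0 kcal/mol for the barrier in electronic energy above the reactant at its lowest located minimum at ωB97M-V/def2-TZVP//B3LYP-D3(BJ)/def2-SVP in the gas phase was 2.8 kcal/mol too low.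

What kind of path is this? The path runs in one stage, and its saddle point carries a single imaginary frequency of 509i cm-1.

Next, look at the new bond. The optimised structure has a C5-N9 distance of 2.21 Å at the transition state. The forecast of 2.20 Å for C5-N9 was 0.01 Å too short, which counts as a hit. Hold that against the close of the path, which has a C5-N9 distance of 1.46 Å at the product end of the path.

What do the electrons do along the way? Bond orders are Wiberg bond orders in the IAO basis and charges are IAO charges, at B3LYP-D3(BJ)/def2-SVP. Look at the two atoms of the new bond. The path opens with C5 with a charge of -0.32 e at the reactant end of the path and N9 with a charge of -0.12 e. Then come C5 with a charge of -0.35 e at the transition state and N9 with a charge of -0.09 e.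

How far have the bonds come at that point? Around the closing ring you find C5-N9 with a bond order of 0.42, C2-C3 with a bond order of 1.33 and C5-C2 with a bond order of 1.45. Between the two nitrogens the structure has N1-N9 with a bond order of 2.12. C5-N9 stands at 38% of its change in bond order. On the question of where the saddle point lies, the blind forecast that the transition state would be early holds: the saddle point is early.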